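`C=[C:5]([O:4][CH3:8])[N:6](N)N`

On C5 of the starting molecule sit three groups: a methylene end joined by a carbon-carbon double bond, the methoxy oxygen O4, and N6. O4 has two single bonds, to C5 and to the methyl carbon C8. N6 bears no hydrogen: its three single bonds go to C5 and to the two amino nitrogens. The reaction as drawn is `C=[C:5]([O:4][CH3:8])[N:6](N)N>>N[N:6](N)[CH3:8].C=[C:5]=[O:4]`.

In this step a carbon-nitrogen bond forms, a carbon-nitrogen bond breaks, a carbon-oxygen bond breaks and a carbon-oxygen single bond becomes a double bond; the steps of its class, steps that start from one molecule, taken from two public data sets and computed anew, all share this pattern of bonds between the same elements. Membership goes by the changing bonds and by which of them share an atom, not by what else the molecule bears; the largest member has 10 non-hydrogen atoms.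

One molecule comes apart into two here, and the four reacting atoms are C8, O4, C5 and N6, linked in that order in the starting molecule. Two bonds break: C8-O4 and N6-C5. One bond forms: C8-N6. The C5-O4 bond rises to a double bond. At the saddle point C8, O4, C5 and N6 form a ring of four atoms. In `[CH3:8][N:6](N)N` the new feature is the methyl group on N6, which now bears it beside the two amino groups. In `C=[C:5]=[O:4]`, a ketene, C5 now bears two double bonds, one to the methylene carbon and one to O4.

In this class one molecule passes through the saddle point; its barriers here are measured from the minimum at the reactant end of the path, at B3LYP-D3(BJ)/def2-SVP, gas phase, on that level's own geometries and harmonic frequencies. Zero-point energy is what a molecule's vibrations keep at absolute zero; a barrier takes in its change from starting point to saddle point. For this step the calculation gives 57.7 kcal/mol in electronic energy and 55.9 kcal/mol with zero-point energy: its correction is -1.8 kcal/mol. Among 123 steps of this class the correction runs from -2.9 kcal/mol to -1.2 kcal/mol in four cases of five, with -1.9 kcal/mol as its median; the step told here lies inside that range. An estimate for a further step of the class: its electronic barrier with 1.9 kcal/mol taken off, give or take 1.0 kcal/mol; at least four counted steps in five bear that out. For this step the median correction gives 55.8 kcal/mol, the computed barrier 55.9 kcal/mol: a gap of 0.1 kcal/mol, inside the margin.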